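`[H]/N=[C:6](/[N:7](C)[C:2](N)=O)[CH:3](C)N`

The ring of atoms in which the bonds change has four members at the saddle point, and you find those four atoms, C2, C3, C6 and N7, in this reaction: `[H]/N=[C:6](/[N:7](C)[C:2](N)=O)[CH:3](C)N>>C[CH:3](N)[C:2](N)=O.C[N:7]=[C:6]=N`. The steps classed with this one are steps that start from one molecule, taken from two public data sets and computed anew; they share one pattern of bonds with it: a carbon-carbon bond forms, a carbon-carbon bond breaks, a carbon-nitrogen bond breaks and a carbon-nitrogen single bond becomes a double bond. The class takes in which changing bonds share an atom and leaves out all else in a structure; in size the members go up to 10 non-hydrogen atoms.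

Now to the step itself. What do you start from? One open-chain molecule of five carbons, four nitrogens and one oxygen, with N7 at its centre. N7 is a tertiary nitrogen: it bears a methyl group and two carbons, C2 and C6. What is C2? It is the carbonyl carbon of a urea unit, and besides N7 it holds the oxygen and an amino group. And C6? That is an amidine carbon, double-bonded to a nitrogen that carries one hydrogen and singly bonded to N7 and to C3. C3 is a saturated carbon with one hydrogen, a methyl group and an amino group.

Which bonds change, then? C3-C6 breaks, and N7-C2 breaks. C3-C2 forms, and N7-C6 rises to a double bond. One molecule gives two. What is new in them? One product, `C[CH:3](N)[C:2](N)=O`, is alaninamide: its new bond joins C3 to C2, and C2 is now an amide carbon that bears C3 in the place of N7. The other, `C[N:7]=[C:6]=N`, is a carbodiimide: C6 now stands between two double bonds, one to N7 and one to the other nitrogen, and it has no bond to any carbon.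

The two barriers told here count from the minimum at the reactant end of the path; in this class one molecule passes through the saddle point; all at B3LYP-D3(BJ)/def2-SVP, geometries and harmonic frequencies too, as an ideal gas at 298.15 K and 1 atm. To reach a free energy of activation the electronic barrier is corrected for zero-point energy, for thermal enthalpy and, through minus the temperature times its change, for entropy. This step has an electronic barrier of 98.3 kcal/mol; in free energy it stands at 92.8 kcal/mol: a correction of -5.5 kcal/mol. Taken alone the entropy term amounts to -1.1 kcal/mol; with one molecule, translation is kept and rotation nearly so, and what changes is vibration. The class is counted over 151 steps: their median correction is -3.0 kcal/mol, and four in five of them fall between -4.1 kcal/mol and -1.5 kcal/mol; the step told here lies under that range. On a further step of the class take 3.0 kcal/mol off the electronic barrier and keep a margin of 1.5 kcal/mol: that held in at least four of five counted steps. Checked on this step itself: 95.3 kcal/mol from the rule, 92.8 kcal/mol from the calculation, a distance of 2.5 kcal/mol, outside the margin.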